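`C/[CH:2]=[C:9](/C)[C:5](N)=[CH2:7]`

One group is changed and nothing else: C5 carries an amino group in `C=C(N)/C(C)=C\C` and a hydroxy group in `C=C(O)/C(C)=C\C`. The labelled reaction of the amino member is `C/[CH:2]=[C:9](/C)[C:5](N)=[CH2:7]>>C[CH:2]1[CH2:7][C:5](N)=[C:9]1C`, and the hydroxy member follows the same drawing with oxygen in place of nitrogen.

Where does C5 stand among the reacting atoms? The chain runs C7, C5, C9, C2. The new bond C2-C7 forms between the two ends of that chain, and a ring of four atoms closes. C5 takes no part in that new bond. It is the direct neighbour of C7. In the drawn structures C5-C7 drops to a single bond, C5-C9 rises to a double bond, and C9-C2 drops to a single bond. The varied group is attached to an atom whose two bonds within the chain both change.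

What has to be known? How high is the climb to the four-membered ring in each member? Does the exchange of nitrogen for oxygen on C5 move it? And does it change how the ends C7 and C2 meet at the saddle point?

An energy needs its convention before it can be read: unless something else is named, an energy here is an electronic energy at ωB97M-V/def2-TZVP on geometries from B3LYP-D3(BJ)/def2-SVP in the gas phase, and a barrier is counted from the minimum at the reactant end of the path. With that settled, the calculation gives the two climbs side by side: the barrier in electronic energy above the minimum at the reactant end of the path at ωB97M-V/def2-TZVP//B3LYP-D3(BJ)/def2-SVP in the gas phase for the amino member, 45.2 kcal/mol, and that for the hydroxy member, 46.1 kcal/mol, are about the same.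

Next comes the saddle point itself. C7 is bonded to C5. C2-C7 is the bond to ask about. Charges need a definition too: the bond orders are of Wiberg's kind, in the IAO basis and the charges are IAO charges, at B3LYP-D3(BJ)/def2-SVP. By the calculation, the two members are about the same in the C2-C7 distance, the charge on C7 and the charge on C2, all at the transition state. As for its place along the path, the transition state is central in both members.

Where does the step end? The calculation finds that the reaction energy in electronic energy between the minima at the two ends of the path at ωB97M-V/def2-TZVP//B3LYP-D3(BJ)/def2-SVP in the gas phase for the amino member, 3.5 kcal/mol, and that for the hydroxy member, 4.3 kcal/mol, are about the same.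

Does the climb hang on the level chosen for the energy? On the geometry's own level the calculation gives a 43.3 kcal/mol barrier in electronic energy above the minimum at the reactant end of the path at B3LYP-D3(BJ)/def2-SVP in the gas phase for the amino member. Its counterpart is a 44.6 kcal/mol barrier in electronic energy above the minimum at the reactant end of the path at B3LYP-D3(BJ)/def2-SVP in the gas phase for the hydroxy member.

What, then, does the one change on C5 do from one member to the other? The calculation finds that the barrier in electronic energy above the minimum at the reactant end of the path at ωB97M-V/def2-TZVP//B3LYP-D3(BJ)/def2-SVP in the gas phase of the hydroxy member and that of the amino member lie 0.9 kcal/mol apart, which counts as about the same.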